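What does the reactant end of the path offer, if one trusts only the drawn structures? Two partners stand there: `C[O-:6]`, whose oxygen O6 carries a formal negative charge and one methyl group, and `C#C[CH2:5][Br:9]`, in which the methylene carbon C5 is joined on one side to an ethynyl group and on the other to the bromine Br9. On the product side stand `C#C[CH2:5][O:6]C` and `[Br-:9]`. Comparing the two sides leaves two changes to follow. O6-C5 forms. C5-Br9 breaks. The triple bond and the methyl group are drawn alike on both sides, and nothing is asked of them.

That much is bookkeeping, and it leaves the real matters open. How high is the climb, and counted from where? Where on the path does the transition state lie? Do the two bond changes come in one stage or in several? How far has each bond come at a given point?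

A sceptic wants the yardsticks fixed beforehand. For the bonds, by bond order is meant the Wiberg bond order in the IAO basis, by charge the IAO charge. For the energies, barriers are counted from the complex of the two partners; the geometries were optimised in that medium too; unless something else is named they are given in electronic energy, in a conductor-like polarizable continuum model of acetonitrile, at B3LYP-D3(BJ)/ma-def2-SVP (with p functions on hydrogen).

Now the walk can begin, at the reactant end of the stretch. What to look at there is the distance from O6 to C5 and the state of the bond from C5 to Br9. In the calculation, 1% into the stretch of the path in which the bonds change, the electronic energy at B3LYP-D3(BJ)/ma-def2-SVP (with p functions on hydrogen) in a conductor-like polarizable continuum model of acetonitrile stands at 5.1 kcal/mol above the complex of the two partners; O6-C5 is 2.65 Å long (bond order 0.07), C5-Br9 is 2.07 Å long (0.83).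

The next thing to know is where the top of the profile is. According to the computed path, the transition state comes at 22% of the stretch of the path in which the bonds change. How is such a position to be named? Here judged by how far the bond changes have come, the transition state is early. And the height itself? The optimised saddle point stands for a 5.7 kcal/mol barrier in electronic energy above the complex of the two partners at B3LYP-D3(BJ)/ma-def2-SVP (with p functions on hydrogen) in a conductor-like polarizable continuum model of acetonitrile. What does a second method say of the same climb? Beside it stands an 8.7 kcal/mol barrier in electronic energy above the complex of the two partners at ωB97M-V/def2-TZVP//B3LYP-D3(BJ)/ma-def2-SVP (with p functions on hydrogen) in a conductor-like polarizable continuum model of acetonitrile.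

Beyond the top, the question turns to the manner of the change. Is there a pause on the way, a place where one change is done and the other still waits? On this, along the path the bonds change in one stage. Each bond also has its own midpoint on the path, and each can be stated by itself. For the bond to bromine, C5-Br9 is half changed at 39% of the stretch of the path in which the bonds change. For the bond to oxygen, O6-C5 is half changed at 57% of that stretch.

What remains is to check the product side of the stretch. There the things to inspect are the same three as at the start: the energy against the complex, the contact of O6 with C5, and what is left between C5 and Br9. Toward that end, 77% into the stretch of the path in which the bonds change, the electronic energy at B3LYP-D3(BJ)/ma-def2-SVP (with p functions on hydrogen) in a conductor-like polarizable continuum model of acetonitrile stands at 17.4 kcal/mol below the complex of the two partners; O6-C5 is 1.80 Å long (bond order 0.72), C5-Br9 is 2.73 Å long (0.11).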